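In `O=[C:3]1[O:6][CH2:4][C@@H:5]1c1ccoc1>>O=[C:3]=[CH:5]c1ccoc1.[O:6]=[CH2:4]`, two bonds break, C5-C4 and O6-C3, and both belong to the ring of the reactant. As drawn, from left to right, this step is a [2+2] cycloreversion of a beta-lactone to a ketene and a carbonyl compound.

The reactant, `O=[C:3]1[O:6][CH2:4][C@@H:5]1c1ccoc1`, is a lactone with a four-membered ring of C3, O6, C4 and C5. C3 is the carbonyl carbon of the ring ester, and its carbonyl oxygen stands outside the ring. O6 is the ring oxygen of that ester. C4 is a methylene carbon with two hydrogens. C5 is a stereocentre: it carries one hydrogen and a furan ring, bound through a furan carbon beta to the furan oxygen.

The product side holds two molecules, each with a pair of the former ring atoms. One is the ketene `O=[C:3]=[CH:5]c1ccoc1`, with C3 as the central carbon of its cumulated double bonds. The other is formaldehyde, `[O:6]=[CH2:4]`, made up of C4, O6 and the two hydrogens of the methylene carbon. The new bonding lies between atoms that are already neighbours in the ring: C5-C3 rises to a double bond, and C4-O6 rises to a double bond. C5 is a stereocentre on the reactant side only, as the ketene has a double bond at that carbon. All three species are neutral, with no formal charge on any atom.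

In this class one molecule becomes two; a single level serves throughout, B3LYP-D3(BJ)/def2-SVP in the gas phase, for geometries and harmonic frequencies too; the two reaction energies told here are taken between the separate, relaxed molecules of the two sides, as the product side's energy less the reactant side's; each species counts as an ideal gas at 1 atm, 298.15 K. In electronic energy the reaction energy is 34.5 kcal/mol, in free energy 17.2 kcal/mol: this step's correction comes to -17.3 kcal/mol. The entropy term alone comes to -13.1 kcal/mol: two molecules move and turn freely where one did, and what was vibration is now free motion; zero-point energy and thermal enthalpy make up the other -4.2 kcal/mol of the correction. Over 8,144 computed steps of every class in which one molecule becomes two (up to 24 non-hydrogen atoms), the middle one of the corrections is -15.1 kcal/mol; four in five stay between -17.1 kcal/mol and -13.3 kcal/mol; for a step whose class is not counted, that gives: electronic reaction energy less 15.1 kcal/mol, margin 2.0 kcal/mol. That margin comes from the steps counted, most of which lose a small molecule, and does not hold for every class: many steps that split a molecule take off about 18 kcal/mol. Set apart as this class, 167 counted steps show a median correction of -17.5 kcal/mol, with -18.4 kcal/mol to -16.9 kcal/mol for four in five; this step lies inside that range. To estimate the reaction energy in free energy of a further step of this class, take 17.5 kcal/mol off its electronic reaction energy and allow 0.9 kcal/mol, as far as that range reaches from the median; neither margin says how accurate a reaction energy is at this level: each measures the spread of the correction. Here the rule by the count of molecules yields 19.4 kcal/mol and the calculation 17.2 kcal/mol: a gap of 2.2 kcal/mol, outside that rule's margin of 2.0 kcal/mol. The class's rule yields 34.5 kcal/mol less 17.5 kcal/mol, that is 17.0 kcal/mol, and leaves 0.2 kcal/mol to the computed 17.2 kcal/mol: inside the class's margin of 0.9 kcal/mol; the nearer estimate is the class's.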